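In the ether `C[CH2:3][CH2:9][O:6]CC`, O6 carries an ethyl group on one side and a propyl chain on the other, and both of its bonds to carbon are drawn single. The propyl chain is joined to O6 through C9, a methylene carbon that bears two hydrogens, one of them H9. Next along the chain stands C3, a second methylene carbon, and C3 bears the terminal methyl group. The step as drawn is `CC[O:6][CH2:9][CH2:3]C>>CC[O+:6]=[CH-:9].C[CH3:3]`. The steps of its class are taken from two public data sets and computed anew: those in which the same pattern of bonds between the same elements forms, breaks and changes in order. The four named atoms are two carbons, one oxygen and one hydrogen, and all four lie at the oxygen end of the propyl chain or on O6 itself. The ethyl group on O6 and the methyl group on C3 stand outside the list of changing bonds, and so does the second hydrogen on C9. One neutral molecule gives two fragments. C3-C9 breaks, and this cuts the propyl chain in two. C9-H9 breaks as well, and C3-H9 forms, so H9 passes from one carbon of the cut bond to the other. C9-O6 rises to a double bond. At the saddle point, C3, C9 and H9 form a three-membered ring, and C9-O6 lies outside that ring. The fragment `[CH-:9]=[O+:6]CC` is drawn with a formal positive charge on O6 and a formal negative charge on C9, which now bears one hydrogen. The other fragment is ethane, `C[CH3:3]`, in which C3 bears three hydrogens, the former H9 among them. Gas phase, electronic energies, barriers from the minimum at the reactant end of the path; the geometries come from B3LYP-D3(BJ)/def2-SVP. At M06-2X/def2-TZVP this step's barrier is 86.7 kcal/mol, at ωB97M-V/def2-TZVP 86.0 kcal/mol: a move by -0.7 kcal/mol. Among the 223 steps of its class computed alike the median move is -0.8 kcal/mol; between -2.2 kcal/mol and -0.2 kcal/mol lie eight of ten: this step lies inside that span. A next step of this class computed alike: its barrier at M06-2X/def2-TZVP plus the class's median, give or take 1.4 kcal/mol, is what to expect at ωB97M-V/def2-TZVP: it held in eight of ten or more of these steps. This step's own sum, 85.9 kcal/mol, misses its barrier at ωB97M-V/def2-TZVP by 0.1 kcal/mol: within the allowance; with nothing added the two barriers lie 0.7 kcal/mol apart; this step is itself among the 223 steps counted.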